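A: The forecaster saw the drawn structures, the bonds that change, the level and the medium, and it saw no number of the calculation. The step it had before it runs `CC[C:4](=[CH2:1])[CH2:8][O:2][C:6]#[N:7]>>CC[C:4]([CH2:1][N:7]=[C:6]=[O:2])=[CH2:8]`.

B: What can anyone read off that drawing?

A: As drawn, from left to right, this step is a [3,3]-sigmatropic rearrangement of an allylic cyanate or thiocyanate to an isocyanate or isothiocyanate. On the left, C4 carries the ethyl group and a double bond to the methylene end C1. C4 also carries C8, C8 carries O2, O2 carries C6, and C6 is triply bonded to N7. On the right, N7 sits on C1, and N7, C6 and O2 make up the isocyanate group. N7-C1 forms and O2-C8 breaks. C4-C1 drops to a single bond, and C8-C4 rises to a double bond. C6-O2 rises to a double bond as well, and N7-C6 goes from triple to double as drawn.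

B: What did the forecaster make of the barrier?

A: The forecaster reasoned that the nitrogen lone pair was poised to bond and that the oxygen-carbon bond was weak and polarized toward oxygen. It expected a barrier below that of an all-carbon analogue.

B: And the look of the transition state?

A: The forecaster assumed a product much lower in energy than the reactant, and it concluded that the transition state should resemble the reactant. It expected an early transition state. That transition state should have a long forming bond and a moderately stretched breaking bond.

B: Then the calculation. How high is the climb?

A: One note comes ahead of the energies: what follows is free energy (low modes after Grimme, 1 M) at ωB97M-V/def2-TZVP on geometries from B3LYP-D3(BJ)/def2-SVP in the gas phase, with each barrier counted from the reactant at its lowest located minimum, wherever nothing else is named. The calculation finds a barrier that comes to 18.9 kcal/mol in free energy (low modes after Grimme, 1 M) above the reactant at its lowest located minimum at ωB97M-V/def2-TZVP//B3LYP-D3(BJ)/def2-SVP in the gas phase. The blind forecast of 17.0 kcal/mol for the barrier in free energy (low modes after Grimme, 1 M) above the reactant at its lowest located minimum at ωB97M-V/def2-TZVP//B3LYP-D3(BJ)/def2-SVP in the gas phase came out 1.9 kcal/mol too low, which counts as a hit.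

B: And the other end of the path?

A: The product comes in with a reaction energy of -27.0 kcal/mol in free energy (low modes after Grimme, 1 M) between the reactant and the product, each at its lowest located minimum at ωB97M-V/def2-TZVP//B3LYP-D3(BJ)/def2-SVP in the gas phase.

B: Now the geometry. Where does the forming bond stand at the saddle point?

A: The optimised structure has N7-C1 at 2.43 Å at the transition state. The forecast of 2.15 Å for N7-C1 came out 0.28 Å too short. Past that point comes N7-C1 at 1.45 Å at the product end of the path.

B: And the breaking bond?

A: The path opens with O2-C8 at 1.47 Å at the reactant end of the path, and the saddle point has O2-C8 at 2.03 Å at the transition state. The forecast of 1.95 Å for O2-C8 came out 0.08 Å too short, which counts as a hit.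

B: What do the charges on the oxygen and the nitrogen do?

A: One more note: charges are IAO charges and bond orders are Wiberg bond orders in the IAO basis, at B3LYP-D3(BJ)/def2-SVP. The oxygen starts out with a charge of -0.29 e on O2 at the reactant end of the path and then carries a charge of -0.38 e on O2 at the transition state. The nitrogen starts out with a charge of -0.32 e on N7 at the reactant end of the path and then carries a charge of -0.40 e on N7 at the transition state.

B: How far have the bonds come?

A: The saddle point has N7-C1 with a bond order of 0.19 and O2-C8 with a bond order of 0.35. In the isocyanate part it has C6-O2 with a bond order of 1.51 and N7-C6 with a bond order of 2.39. Along the carbon chain it has C8-C4 with a bond order of 1.37 and C4-C1 with a bond order of 1.55. N7-C1 has made 19% of its change in bond order, and O2-C8 has made 59% of its change in bond order. O2-C8 is further along than N7-C1 at the transition state. The two forming and breaking bonds have made 39% of their change in bond order on average at the transition state.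

B: And the course of the path as a whole?

A: Along the path the bonds change in one stage. The blind forecast that the transition state would be early holds: this is an early transition state.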